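The methyl member: `C[C:8](C)=[N+:5]=[N-:6].C[C:9](C)=[CH2:4]>>C[C:8]1(C)[N:5]=[N:6][C:9](C)(C)[CH2:4]1`

The hydroxymethyl member: `C[C:8](C)=[N+:5]=[N-:6].C[C:9](CO)=[CH2:4]>>C[C:8]1(C)[N:5]=[N:6][C@@:9](C)(CO)[CH2:4]1`

The two reactions shown share their class: either one, taken from left to right as drawn, is a 1,3-dipolar cycloaddition of a diazo compound to an alkene.

One group separates the two reactions: where the methyl member has a methyl group on C9 of the alkene, the hydroxymethyl member has a hydroxymethyl group. The left-hand side of each reaction holds two molecules. One is the diazo compound: C8 carries two methyl groups and a double bond to N5, and N5 is joined to the end nitrogen N6. The other is the alkene, with its methylene end C4 double-bonded to C9. The right-hand side of each reaction holds one molecule, a ring of five atoms, two of them nitrogen, with no formal charges. Two bonds form, C8-C4 and N6-C9. C8-N5 drops to a single bond, and C4-C9 drops to a single bond. The ring runs from C8 through N5, N6, C9 and C4 back to C8. The changed group stands directly on C9, an atom whose bonds change: on the left-hand side C9 is the inner alkene carbon, on the right-hand side the ring carbon between N6 and C4. The oxygen of the hydroxymethyl group sits one carbon away from C9. In the hydroxymethyl member, C9 on the right-hand side bears four different groups and is drawn with one configuration.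

A reaction energy is, for both members, the difference between the separate, relaxed molecules of the two sides, left-hand side subtracted from right-hand side; the four reaction energies are electronic energies, computed at B3LYP-D3(BJ)/def2-SVP; reaction energies are ranked with their signs, the more negative being the lower, and not ranked at 1.0 kcal/mol or less apart; reactants and products keep their gas-phase structures, and the solvent model is applied to these in a single-point calculation.

Taken in the gas phase, the reaction energy is -36.2 kcal/mol in the methyl member's case and -39.3 kcal/mol in the hydroxymethyl member's; the hydroxymethyl member's reaction energy is the lower of the two, by 3.1 kcal/mol.

In a conductor-like polarizable continuum model of acetonitrile the methyl member shows a reaction energy of -37.8 kcal/mol, the hydroxymethyl member one of -39.1 kcal/mol, so that the hydroxymethyl member lies 1.3 kcal/mol lower.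

Subtracting the methyl member's reaction energy from the hydroxymethyl member's gives the energy of a formal exchange: the hydroxymethyl member's reaction forwards, the methyl member's backwards.

Between the gas phase and the conductor-like model of acetonitrile the shifts in reaction energy are -1.6 kcal/mol for the methyl member, +0.2 kcal/mol for the hydroxymethyl member: the difference goes from -3.1 kcal/mol to -1.3 kcal/mol, a change of 1.8 kcal/mol.

For 132 pairs from 150 reactions of the class, one reaction energy shifts by 1.6 kcal/mol and a pair's difference by 0.6 kcal/mol (median sizes); in eight pairs out of ten the difference changes by 1.3 kcal/mol at most; ranking is possible in the gas phase for 92 pairs: in the conductor-like model of acetonitrile the ranking comes out the same in 84, opposite in none, too close to call in 8; this pair was itself counted.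

Given a further pair from this class, estimate the difference in the conductor-like model of acetonitrile by the one in the gas phase; eight times out of ten the two lie within 1.3 kcal/mol; the lower member stays the lower in 84 of 92 pairs that can be ranked; single reaction energies are shifted at least twice as much, 1.6 kcal/mol against 0.6 kcal/mol in the median; the counts compare one setting with the other and give no verdict on the continuum model.

Carried over unchanged, this pair's difference would be off by 1.8 kcal/mol, outside the 1.3 kcal/mol allowed; the hydroxymethyl member stays the lower member, in the gas phase and in the conductor-like model of acetonitrile.

How often such an estimate holds was counted on some computed cases of the class; for further cases it may hold less often.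

With the geometries unchanged, a better level, ωB97M-V/def2-TZVP, gives gas-phase reaction energies of -43.8 kcal/mol for the methyl member and -45.9 kcal/mol for the hydroxymethyl member. In acetonitrile, by the same solvent shifts as above, they become -45.4 kcal/mol for the methyl member and -45.7 kcal/mol for the hydroxymethyl member, so there the two reaction energies are too close to rank.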